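`CC(=O)[C:9](=[CH2:1])[CH2:6][O:7][C:8](C(F)(F)F)=[NH:5]`

N5-C1 has to form and O7-C6 has to break in `CC(=O)[C:9](=[CH2:1])[CH2:6][O:7][C:8](C(F)(F)F)=[NH:5]>>CC(=O)[C:9]([CH2:1][NH:5][C:8](C(F)(F)F)=[O:7])=[CH2:6]`. I read the left side. C8 carries the trifluoromethyl group, O7 and N5, and O7 links C8 to C6. C6 is bonded to C9, C9 carries the acetyl group, and C9 is double-bonded to C1. Now the right side. N5 is bonded to C1. C8-O7 rises to a double bond. N5-C8 drops to a single bond. C6-C9 rises to a double bond. C9-C1 drops to a single bond. The acetyl group stays on C9 and the trifluoromethyl group stays on C8.

The step drawn here, read from left to right, is a [3,3]-sigmatropic rearrangement of an allylic imidate to an amide (the Overman type).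

At the saddle point the reacting atoms form a ring of six atoms, and the shape is a chair. The saddle point and the minima on both sides were optimised at B3LYP-D3(BJ)/def2-SVP. Those are my geometries. Every other level is a single point on them. I have three questions. How high is the barrier at that level? What comes out with the dispersion term removed? What comes out at ωB97X-D/def2-SVP?

I fix the convention now: what follows is electronic energy at B3LYP-D3(BJ)/def2-SVP in the gas phase, with each barrier counted from the reactant at its lowest located minimum, wherever nothing else is named. The step comes with a barrier of 30.9 kcal/mol at B3LYP-D3(BJ)/def2-SVP in the gas phase, in electronic energy, above the reactant at its lowest located minimum. The reaction carries a -22.3 kcal/mol reaction energy at B3LYP-D3(BJ)/def2-SVP in the gas phase, in electronic energy, between the reactant and the product, each at its lowest located minimum.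

Now I turn to the next level. The step comes with a barrier of 32.4 kcal/mol at B3LYP/def2-SVP//B3LYP-D3(BJ)/def2-SVP in the gas phase, in electronic energy, above the reactant at its lowest located minimum. The reaction carries a -22.6 kcal/mol reaction energy at B3LYP/def2-SVP//B3LYP-D3(BJ)/def2-SVP in the gas phase, in electronic energy, between the reactant and the product, each at its lowest located minimum. What is the dispersion term worth? At B3LYP-D3(BJ)/def2-SVP, in electronic energy, the D3(BJ) dispersion term lowers the barrier, counted from the reactant at its lowest located minimum, by 1.5 kcal/mol.

One level remains. The step comes with a barrier of 36.3 kcal/mol at ωB97X-D/def2-SVP//B3LYP-D3(BJ)/def2-SVP in the gas phase, in electronic energy, above the reactant at its lowest located minimum. The reaction carries a -23.2 kcal/mol reaction energy at ωB97X-D/def2-SVP//B3LYP-D3(BJ)/def2-SVP in the gas phase, in electronic energy, between the reactant and the product, each at its lowest located minimum. I set this level beside the geometry's own. From B3LYP-D3(BJ)/def2-SVP to ωB97X-D/def2-SVP//B3LYP-D3(BJ)/def2-SVP the barrier, counted from the reactant at its lowest located minimum, rises by 5.4 kcal/mol; both barriers are in electronic energy in the gas phase.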